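Study notes on one step: `C[C@@H:2]1[C:7](=O)[CH:4]=[C:9]1c1cccnc1>>C/[CH:2]=[C:9](\c1cccnc1)[CH:4]=[C:7]=O`.

The forecaster pictured the pi system of the ring reorganising as the breaking bond stretched. Reading the drawing with that in mind: the left side is a four-membered ring with a carbonyl group. C7 is the carbonyl carbon, C2 is the only saturated ring carbon and bears the methyl group, and C9 carries the pyridine ring. C4 is the ring carbon with one hydrogen, double-bonded to C9 as drawn. C7-C2 breaks. C7-C4 rises to a double bond, C9-C2 rises to a double bond, and C4-C9 drops to a single bond. On the right, C7 is the central carbon of the ketene, bonded to oxygen and to C4. The four-membered ring is gone on that side. Keep these labels in view for what comes below. As drawn, from left to right, this step is an electrocyclic ring opening of a cyclobutenone to a vinylketene.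

What would somebody guess from that alone? Note to self: the next few lines are all expectation, made with no number in hand. The forecaster reasoned that the pyridyl ring on C9 would come into conjugation with the new diene and ketene system. It argued that this delocalisation should begin at the transition state and lower the barrier somewhat against a bare cyclobutenone. The forecaster thought the methyl group on C2 would act as a weak donor and give slight help at the breaking carbon. The forecaster assumed that opening the four-membered ring would be the main driving force, and that the carbonyl carbon would make the bond easier to break than in a plain cyclobutene. On those points the forecaster guessed a figure for the barrier. The forecaster judged that the opening would be roughly thermoneutral to mildly endothermic, so the transition state should sit near the middle of the path. It concluded that the position would be central. The forecaster expected C7-C2 to be stretched well beyond a normal single bond and still far from broken, and it guessed a length from that.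

Then the numbers, in the order the questions came up: geometry, bonding, energy. How far has the breaking bond stretched at the top of the path? The optimised structures have C7-C2 measuring 1.57 Å at the reactant end of the path and C7-C2 measuring 2.09 Å at the transition state. The forecast of 2.12 Å for C7-C2 is 0.03 Å longer than the calculated value and counts as a hit.

Length is one view of the bond; bond orders give another. Bond orders are Wiberg bond orders in the IAO basis and charges are IAO charges, at B3LYP-D3(BJ)/def2-SVP. At the saddle point the stretched bond carries a bond order of 0.43 for C7-C2 at the transition state. The other ring bonds carry a bond order of 1.35 for C7-C4, a bond order of 1.29 for C9-C2 and a bond order of 1.35 for C4-C9. How much of its change has the breaking bond made? C7-C2 has made 56% of its change in bond order. The blind forecast that the transition state would be central holds: the saddle point is central. Along the path the bonds change in one stage.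

Now the energies. Unless something else is named, an energy here is an electronic energy at ωB97M-V/def2-TZVP on geometries from B3LYP-D3(BJ)/def2-SVP in the gas phase, and a barrier is counted from the reactant at its lowest located minimum. Start with the two ends of the step, which give a reaction energy of 1.5 kcal/mol in electronic energy between the separate, relaxed molecules of the two sides at ωB97M-V/def2-TZVP//B3LYP-D3(BJ)/def2-SVP in the gas phase.

Next, the media. Going from the gas phase to a conductor-like polarizable continuum model of toluene at B3LYP-D3(BJ)/def2-SVP, in electronic energy, raises the barrier, counted from the reactant at its lowest located minimum, by 1.1 kcal/mol, and going from the gas phase to the SMD (solvation model based on density) continuum model of toluene at B3LYP-D3(BJ)/def2-SVP, in electronic energy, raises the barrier, counted from the reactant at its lowest located minimum, by 1.5 kcal/mol. Then the second medium: going from the gas phase to a conductor-like polarizable continuum model of acetonitrile at B3LYP-D3(BJ)/def2-SVP, in electronic energy, raises the barrier, counted from the reactant at its lowest located minimum, by 2.0 kcal/mol, and going from the gas phase to the SMD (solvation model based on density) continuum model of acetonitrile at B3LYP-D3(BJ)/def2-SVP, in electronic energy, raises the barrier, counted from the reactant at its lowest located minimum, by 2.4 kcal/mol.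

Last comes the height of the barrier itself, taken across the levels: with the saddle point and the minima on both sides kept as optimised at B3LYP-D3(BJ)/def2-SVP, the barrier in electronic energy above the reactant at its lowest located minimum in the gas phase comes to 25.0 kcal/mol at B3LYP-D3(BJ)/def2-SVP, 27.2 kcal/mol at M06-2X/6-311+G(d,p), 26.3 kcal/mol at PBE0-D3(BJ)/def2-TZVP, 29.8 kcal/mol at ωB97X-D/def2-SVP and 27.8 kcal/mol at ωB97M-V/def2-TZVP. The blind forecast of 27.0 kcal/mol for the barrier in electronic energy above the reactant at its lowest located minimum at ωB97M-V/def2-TZVP//B3LYP-D3(BJ)/def2-SVP in the gas phase lies 0.8 kcal/mol under the calculated value and counts as a hit.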